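The question is which bonds are made and broken in `C[N:8]1[C:4](=[O:1])[C:6](=O)[CH:5]=[C:7]1C1OCCO1>>C/[N:8]=[C:7](\C1OCCO1)[CH:5]=[C:6]=O.[C-:4]#[O+:1]`, and what separates the two sides of this step. As drawn, from left to right, this step is a loss of carbon monoxide from a pyrrole-2,3-dione to an imidoylketene. Two bonds break, N8-C4 and C4-C6, and no bond forms between atoms that stand apart on the reactant side. Both broken bonds end at C4, the carbon that carries O1. The left side is one molecule, built on a five-membered ring of one nitrogen and four carbons. N8 bears a methyl group. C7, the ring carbon bonded to N8, bears a dioxolane ring, attached through the carbon between that ring's two oxygens. The ring of the reactant holds two neighbouring carbonyl groups, at C4 and C6, and a double bond between C5 and C7; C5 bears one hydrogen. The right side is two molecules. One is carbon monoxide, made of C4 and O1: C4-O1 rises to a triple bond, drawn with a negative charge on C4 and a positive charge on O1. The other is an open chain. In it, N8-C7 rises to a double bond, the imine of the imidoylketene. C5-C7 drops to a single bond. C6-C5 rises to a double bond, and C6 is the ketene carbon.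

For both reaction energies the reactant side's energy is taken off the product side's: a difference between the separate, relaxed molecules of the two sides; throughout this class one molecule becomes two; the geometries, the harmonic frequencies and the energies all come from one level, B3LYP-D3(BJ)/def2-SVP in the gas phase. The correction of this step is -4.7 kcal/mol: its reaction energy is 38.4 kcal/mol in electronic energy and 33.7 kcal/mol with zero-point energy. Zero-point energy is what vibrations hold even at absolute zero; two molecules made from one have fewer vibrations together than the one had. Over all 8,144 computed steps in which one molecule becomes two, whatever their class, none larger than 24 non-hydrogen atoms, the corrections centre on a median of -3.8 kcal/mol, with four in five between -5.0 kcal/mol and -2.4 kcal/mol; without a class to go by, the estimate is the electronic reaction energy less 3.8 kcal/mol, give or take 1.4 kcal/mol. Among 226 counted steps of this class the median correction is -4.8 kcal/mol; -5.1 kcal/mol to -4.6 kcal/mol holds four in five; the step told here stands inside that range. With the class known, take 4.8 kcal/mol off a further step's electronic reaction energy to get the one with zero-point energy, with a margin of 0.3 kcal/mol (how far that range reaches from its median); both margins are on the correction between the two kinds of energy, neither on the level's own error. This step by the coarser rule: 34.6 kcal/mol, against 33.7 kcal/mol from the calculation, a gap of 0.9 kcal/mol, inside that rule's margin of 1.4 kcal/mol. By the class's median, 38.4 kcal/mol less 4.8 kcal/mol, the estimate for this step is 33.6 kcal/mol: a gap of 0.1 kcal/mol to the computed 33.7 kcal/mol, inside the class's margin of 0.3 kcal/mol; on this step the class's rule is the closer of the two. With the geometries unchanged, a better level, ωB97M-V/def2-TZVP, gives this step an electronic reaction energy of +29.5 kcal/mol.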